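A: Two drawings: `C[C@@]12CC[C@@H:5]([O:8]1)[CH2:6]2>>CC1([CH3:6])CC[C-:5]=[O+:8]1`, the first reaction, and `[H]/N=C\[C:10]1=[CH:4][C:7](=O)[O:11]C1>>[H]/N=C\[C:10]1([CH:4]=[C:7]=O)C[O:11]1`, the second reaction.

B: How near to each other do the barriers of the bridged bicyclic ether opening to a five-membered ring and of the unsaturated lactone closing to an epoxide lie, at both ends of the way from electronic energy to free energy?

A: Start with the first reaction. Its reactant is a bridged bicycle with two bridgehead carbons. One bridgehead carries a methyl group. The other bridgehead is C5, and it carries H5. Three bridges link the two: a chain of two methylene groups, the lone oxygen O8 and the lone methylene carbon C6.

B: Count the rings that pass through O8.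

A: O8 stands in a five-membered ring with the two-carbon chain and both bridgeheads. It also stands in a four-membered ring with C6 and both bridgeheads. A third ring, also five-membered, runs through C6 and the chain and leaves O8 out.

B: Now follow H5 and C6.

A: H5 changes partner: C5-H5 breaks and C6-H5 forms. C6-C5 breaks too, so the four-membered ring opens and the bicycle becomes a single five-membered ring. C6 ends as a second methyl group on the carbon that already bore one. That carbon keeps its bond to O8. C5-O8 rises to a double bond. In the drawing C5 carries a formal negative charge and O8 a formal positive charge, and the chain of two methylene groups comes through untouched.

B: Turn to the ring with the carbonyl group at C7.

A: The second reaction starts from a five-membered unsaturated lactone. Its ring holds C10, C4, C7, O11 and one methylene carbon. C10 and C4 share the ring's double bond. C7 carries the carbonyl oxygen and binds O11, and O11 binds the methylene carbon in turn. On C10 sits an imine group, with a hydrogen on its carbon and one on its nitrogen.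

B: Follow O11 away from C7.

A: C7-O11 breaks and C10-O11 forms. O11 then stands in a three-membered ring with C10 and the methylene carbon, the epoxide of the drawing. The methylene carbon keeps its bond to O11. C10-C4 drops to a single bond and C7-C4 rises to a double bond. C4, C7 and the carbonyl oxygen end as a ketene chain hanging from C10, and the imine group stays on C10 throughout.

B: Set the two drawings next to each other and name where the bonds to hydrogen sit.

A: Both drawings hold an oxygen in a ring at the start and at the end. In the first reaction two bonds break, one forms and one rises to a double bond; in the second reaction one breaks, one forms, one drops to a single bond and one rises to a double bond. In the bicycle the hydrogens sit on the methyl group, on the methylene carbons and on C5. In the lactone they sit on the imine group, on C4 and on the methylene carbon. New in the bicycle's product are the second methyl group and the double bond at C5. New in the lactone's product are the ketene chain and the three-membered ring. The first reaction moves a hydrogen to a new carbon, and the second reaction moves an oxygen to a new carbon. Of the pair, one or more of the bonds that form or break in the first reaction end at a hydrogen atom, in the second reaction none does; both start from one molecule and end as one; the two are paired because their electronic barriers lie within 5.0 kcal/mol, their heavy atoms within three, they share no molecule and are not of one class. The level is ωB97M-V/def2-TZVP on geometries from B3LYP-D3(BJ)/def2-SVP in the gas phase throughout; each barrier is counted from the minimum at the reactant end of the path. Temperature 298.15 K; zero-point and thermal terms from a frequency calculation at B3LYP-D3(BJ)/def2-SVP. From electronic energy to free energy, the first reaction's barrier in kcal/mol reads 76.9 (electronic energy), 72.6 (zero-point energy added), 72.8 (enthalpy), 72.5 (free energy, harmonic, 1 atm), 72.5 (free energy, low modes after Grimme, 1 M). The barrier of the second reaction, kind by kind, in kcal/mol: 76.3 (electronic energy), 73.7 (with zero-point energy), 73.9 (enthalpy), 73.7 (free energy, harmonic, 1 atm), 73.5 (free energy, low modes after Grimme, 1 M).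

B: From 1 atm to 1 M neither free-energy barrier moves: in each reaction one species becomes one saddle point. Apart from the standard state, the last step moves the first reaction's barrier by 0.0 and the second's by -0.2 kcal/mol: the low modes' treatment after Grimme.

A: The two barriers lie within 1.0 kcal/mol of each other at both ends of the series, in electronic energy and in free energy (low modes after Grimme, 1 M). Zero-point energy gives -1.7, the step to enthalpy 0.0, the step to free energy -0.1 and the last step +0.2 kcal/mol to the first reaction's barrier less the second's: in sum -1.6 kcal/mol, from +0.6 kcal/mol in electronic energy to -1.0 kcal/mol in free energy (low modes after Grimme, 1 M); a plus raises the first reaction's barrier against the second's. Of the four steps zero-point energy moves the gap most; among pairs of this kind (a hydrogen at the changing bonds in one reaction alone; both from one molecule to one) chosen as this one is, computed alike, in which one step leads at all, it is that step in 74 of every 100. With zero-point energy the first reaction's barrier changes by -4.3 and the second reaction's by -2.6 kcal/mol: the lower step is the first reaction's.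

B: C5-H5 joins H5 to the bridgehead carbon that also bears O8 and C6.

A: Before anything changes the first reaction has ten bonds to hydrogen as drawn, the second five. The first reaction has ten modes above 2,500 cm-1 in the reactant and nine at the saddle point; the second has five and five; in both the first count equals the number of bonds to hydrogen atoms; C5-H5, the one bond to hydrogen that breaks in the first reaction, stands beside one such mode that is missing at its saddle point; the second reaction has no bond to hydrogen that breaks and keeps every such mode. The modes above 2,500 cm-1 move the first reaction's barrier by -4.4 and the second's by -0.1 kcal/mol: the first reaction's part is the lower; all other modes together move the first's by +0.1 and the second's by -2.5 kcal/mol. The zero-point step is the lower where a hydrogen is among the atoms whose bonds form or break, as in 79 of 100 pairs of this kind; here every pair of the kind is counted, whichever step leads, and only the two zero-point steps are compared. Stretches of bonds to hydrogen make up the modes above 2,500 cm-1; the first reaction's saddle point has one such stretch fewer than the reactant, that of the bond to hydrogen that breaks, and that stretch's zero-point energy comes off the barrier; of the gap of 4.3 kcal/mol that the modes above 2,500 cm-1 put between the two zero-point steps, all other modes together close 2.6 kcal/mol again.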